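`COC[C:1]1=[C:9](C(F)(F)F)[C@@H:6]2CC[C@H:7]1[C:5]2=[O:4]>>COC[C:1]1=[CH:7]CC[CH:6]=[C:9]1C(F)(F)F.[C-:5]#[O+:4]`

`CCC[C:1]1=[C:9](C(F)(F)F)[C@H:6]2CC[C@@H:7]1[C:5]2=[O:4]>>CCC[C:1]1=[CH:7]CC[CH:6]=[C:9]1C(F)(F)F.[C-:5]#[O+:4]`

As drawn, from left to right, either reaction is a cheletropic loss of carbon monoxide from a cyclic ketone to a diene. The methoxymethyl member and the propyl member share one ketone skeleton: a six-membered ring of C1, C9, C6, C7 and two methylene carbons, bridged across C6 and C7 by the carbonyl carbon C5, which bears O4. Within the ring, C1 and C9 are joined by a double bond, and C9 carries a trifluoromethyl group. C6 and C7 are the bridgehead carbons, each bonded to one methylene carbon and to C5; C6 is also bonded to C9, and C7 to C1. In both members the bonds C6-C5 and C7-C5 break, and no bond forms between atoms that were apart. C5 leaves with O4 as carbon monoxide. C6-C9 and C1-C7 each rise to a double bond, C5-O4 rises to a triple bond, and C9-C1 drops to a single bond. The other product is a six-membered ring with two double bonds linked through C9-C1, and the trifluoromethyl group stays on C9. The one group that differs stands on C1: the methoxymethyl member has a methylene carbon there bearing an ether oxygen with a methyl group, and the propyl member has a straight chain of three carbons. C1 is an atom of both C9-C1 and C1-C7, and it stands next to C7, which loses its bond to C5. The zero of both barriers is the reactant at its lowest located minimum; both kinds of energy are asked on one set of geometries, optimised at B3LYP-D3(BJ)/def2-SVP, with the harmonic frequencies from there; the level B3LYP-D3(BJ)/def2-SVP and the gas phase hold for every barrier here; at 1.0 kcal/mol or less a gap counts as too close to call; a free energy here means 298.15 K and an ideal gas at 1 atm for every molecule. The methoxymethyl member's barrier stands at 34.6 kcal/mol and the propyl member's at 35.7 kcal/mol in electronic energy: the methoxymethyl member has the lower one, by 1.1 kcal/mol. The methoxymethyl member comes to a barrier of 31.4 kcal/mol in free energy, the propyl member to one of 32.9 kcal/mol; between the two lies a gap of 1.5 kcal/mol, the methoxymethyl member being the lower. From electronic energy to free energy the methoxymethyl member's barrier moves by -3.2 kcal/mol and the propyl member's by -2.8 kcal/mol; with its sign, as the propyl member's barrier less the methoxymethyl member's, the gap reads +1.1 kcal/mol and then +1.5 kcal/mol: a move of 0.4 kcal/mol. Over 320 counted pairs, made of 264 reactions of this class, by size, the median move is 3.0 kcal/mol for a barrier and 0.3 kcal/mol for a gap, and eight gaps of ten move by 0.8 kcal/mol or less; of the 131 pairs whose gap is called in electronic energy, the order is kept in free energy by 111, turned round by none and too close to call for 20; the count holds this pair too. As for a further pair of this class, what the gap is in electronic energy serves as the estimate in free energy, and 0.8 kcal/mol is what eight of ten keep within; the barriers themselves move at least twice as far: 3.0 kcal/mol in the median against 0.3 kcal/mol; the 0.8 kcal/mol comes from the spread of the gaps' moves and holds nothing of the error of the harmonic treatment. Here the gap moves by 0.4 kcal/mol and so lies within the 0.8 kcal/mol that eight of ten keep; the pair's order holds: the methoxymethyl member has the lower barrier in electronic energy and in free energy.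

How often such an estimate holds was counted on some computed cases of the class; for further cases it may hold less often.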